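Which bonds change in this step, and what barrier does the calculation give for it? The step is drawn as `C[S@:8](=O)c1ncco1.Clc1ccc([C:9](=[O:3])[O:2][OH:7])cc1>>C[S@:8](=O)(c1ncco1)=[O:7].Clc1ccc([C:9]([OH:3])=[O:2])cc1`. On the left, S8 bears a methyl group, one oxo oxygen and a five-membered ring that holds one nitrogen and one oxygen; this ring is joined to S8 through its carbon between those two heteroatoms. S8 is drawn as a stereocentre. The partner is a benzene ring with a chlorine para to the ring carbon that bears C9. C9 carries O3 as its carbonyl oxygen and O2 as its single-bonded oxygen. O2 is linked to O7, and O7 bears H7, giving the chain C9, O2, O7, H7 at the reacting end of this molecule. As drawn, from left to right, this step is an oxidation of a sulfoxide to a sulfone by a peracid. The barrier is computed for the neutral sulfoxide and the neutral peracid in the gas phase, so it gives no rate, and this step alone does not show how a sulfoxide compares with its sulfide. O7 is the atom handed over to sulfur: S8-O7 forms and O7-O2 breaks, and S8 now bears two oxo oxygens and is no longer a stereocentre; the stereo mark in its drawing remains only because O7 is labelled. H7 passes to the carbonyl oxygen of the peracid: O7-H7 breaks and H7-O3 forms. At the carbon of that group, C9-O3 drops to a single bond and O2-C9 rises to a double bond, with O3 now the hydroxyl oxygen of a carboxylic acid. Electronic energies in the gas phase, barriers from the separated molecules; both levels on geometries from B3LYP-D3(BJ)/def2-SVP. At M06-2X/def2-TZVP this step's barrier is 23.9 kcal/mol, at ωB97M-V/def2-TZVP 20.0 kcal/mol: a move by -3.9 kcal/mol. Its class, 44 steps computed alike, has a median of -3.4 kcal/mol for that change, with eight of ten from -3.8 kcal/mol to -3.1 kcal/mol: this step lies under the lower end of that span. For a next step of this class computed alike: add the class's median to the barrier at M06-2X/def2-TZVP and allow for 0.4 kcal/mol: in eight of ten or more of these steps the sum lay that near the barrier at ωB97M-V/def2-TZVP. This step's own two misses: 3.9 kcal/mol with nothing added, 0.5 kcal/mol with the median added (20.5 kcal/mol against 20.0 kcal/mol); the second is outside the allowance. The 44 steps counted include this step.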